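`C[CH:3](C)[CH2:5][O:4][C:9](C(F)(F)F)=[O:8]>>C[C:3](C)=[CH2:5].FC(F)(F)[C:9](=[O:4])[OH:8]`

`FC(F)(F)[C:9](=[O:8])[O:4][CH2:5][CH:3]1CCCC1>>FC(F)(F)[C:9]([OH:8])=[O:4].C1CC[C:3](=[CH2:5])C1`

The two reactions drawn here belong to one class: read from left to right, each is an ester pyrolysis (syn elimination of an acid from a carboxylic or carbonic ester).

Same in both the isobutyl member and the cyclopentylmethyl member: a trifluoroacetate ester, with the trifluoromethyl group on the carbonyl carbon C9, the carbonyl oxygen O8 and the ester oxygen O4 also on C9, and a methylene carbon C5 joining O4 to a tertiary carbon C3 that bears H3. The bond changes are the same too. The new bond H3-O8 forms. H3-C3 breaks. C5-O4 breaks. C3-C5 rises to a double bond, O4-C9 rises to a double bond, and C9-O8 drops to a single bond. H3, C3, C5, O4, C9 and O8 make up the reacting atoms, which form a ring of six atoms at the transition state.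

The changed group is the one on O4: isobutyl in one member, cyclopentylmethyl in the other. C5 and C3 are common to both. The difference lies in what else C3 carries, and C3 is itself an atom whose bonds change. In the isobutyl member, C3 carries two methyl groups. In the cyclopentylmethyl member, C3 belongs to a five-membered carbon ring, closed through four methylene groups. The isobutyl member gives isobutene and trifluoroacetic acid; the cyclopentylmethyl member gives methylenecyclopentane and trifluoroacetic acid.

All barriers here come from one level, B3LYP-D3(BJ)/def2-SVP, in the gas phase; the zero of both barriers is the reactant at its lowest located minimum; which barrier is the lower is said only for gaps over 1.0 kcal/mol; each structure is optimised at B3LYP-D3(BJ)/def2-SVP, and the harmonic frequencies are computed on it at the same level; a free energy here means 298.15 K and an ideal gas at 1 atm for every molecule.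

For the isobutyl member the barrier in electronic energy is 48.0 kcal/mol, for the cyclopentylmethyl member it is 46.2 kcal/mol; the cyclopentylmethyl member's is the lower by 1.8 kcal/mol.

The barriers in free energy are 43.0 kcal/mol for the isobutyl member and 42.5 kcal/mol for the cyclopentylmethyl member; with 0.5 kcal/mol between the two, the barriers are too close to call.

From electronic energy to free energy the isobutyl member's barrier moves by -5.0 kcal/mol and the cyclopentylmethyl member's by -3.7 kcal/mol; the gap, the cyclopentylmethyl member's barrier less the isobutyl member's, goes from -1.8 kcal/mol to -0.5 kcal/mol: a move of 1.3 kcal/mol.

With 157 pairs of 169 reactions of this class counted, the sizes of the moves have these medians: 4.9 kcal/mol for a barrier, 0.4 kcal/mol for a gap; for eight of ten gaps the move is 1.1 kcal/mol or less; the order that is called in electronic energy, in 105 pairs, stands in free energy in 98, is turned round in none and is too close to call in 7; this pair is one of those counted.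

Where a further pair of the class comes in, the gap in electronic energy carries over to free energy as it is, within 1.1 kcal/mol in eight cases of ten; the barriers themselves move at least twice as far: 4.9 kcal/mol in the median against 0.4 kcal/mol; what is counted is what the change of the kind of energy does to a pair's gap, not the error of the harmonic treatment.

The gap of this pair moves by 1.3 kcal/mol, which lies beyond the 1.1 kcal/mol that covers eight cases of ten; the pair's order, called in electronic energy, comes too close to call in free energy.

How often such an estimate holds was counted on some computed cases of the class; for further cases it may hold less often.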